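The question is what exchanging the end of the side chain on a terminal alkyne, from the methoxymethyl group to the difluoromethyl group, does to the barrier and the transition state of its cycloaddition with `[CH2-]/[N+](C)=C\C(C)=O`.

The reaction as drawn for the difluoromethyl member is `C/[N+:3]([CH2-:5])=[CH:8]/[C:9](C)=O.FC(F)C[C:7]#[CH:2]>>C[N:3]1[CH2:5][CH:2]=[C:7](CC(F)F)[C@H:8]1[C:9](C)=O`. In `C/[N+:3]([CH2-:5])=[CH:8]/[C:9](C)=O` the nitrogen N3 carries a methyl group and the formal positive charge. Of its two other carbon neighbours, C5 is a methylene end with the formal negative charge, and C8 bears one hydrogen and the acetyl group through C9. The alkyne `FC(F)C[C:7]#[CH:2]` has the terminal carbon C2, which bears a hydrogen, and the inner carbon C7, which bears the chain. In the methoxymethyl member the alkyne is `COCC[C:7]#[CH:2]`, and the other partner stays as it is. Two bonds form in each member: C8-C7 and C5-C2. The varied group sits on no atom that gains a bond, but on an atom next to one: a methylene group stands between it and C7 in both members.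

From these structures one would expect the difference to reach the reaction through the triple bond. The forecaster reasoned that anything draining electron density from the triple bond should help. It expected the difluoromethyl group to exert a strong inductive pull on the triple bond across one saturated carbon. It expected a weaker pull from the methoxy group one carbon further out. The forecaster concluded that the difluoromethyl member should have the lower barrier, with the intervening methylene group attenuating the effect.

Here the level is ωB97M-V/def2-TZVP//B3LYP-D3(BJ)/def2-SVP in the gas phase, energies are told in electronic energy and a barrier is measured from the separated molecules, save where something else is named. The blind forecast that the difluoromethyl member would have the lower barrier holds: the barrier in electronic energy above the separated molecules at ωB97M-V/def2-TZVP//B3LYP-D3(BJ)/def2-SVP in the gas phase for the difluoromethyl member, 5.7 kcal/mol, is lower than that for the methoxymethyl member, 7.9 kcal/mol. Next, the gap. The blind forecast of 1.2 kcal/mol for the gap by which the difluoromethyl member would lie below the other, both barriers taken in electronic energy above the separated molecules at ωB97M-V/def2-TZVP//B3LYP-D3(BJ)/def2-SVP in the gas phase, came out 1.0 kcal/mol too small, which counts as a hit. In the calculation, the barrier in electronic energy above the separated molecules at ωB97M-V/def2-TZVP//B3LYP-D3(BJ)/def2-SVP in the gas phase of the difluoromethyl member lies 2.2 kcal/mol below that of the methoxymethyl member.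

Now the transition states, with the chain on C7 in mind. Bond orders are Wiberg bond orders in the IAO basis and charges are IAO charges, at B3LYP-D3(BJ)/def2-SVP. The bond to ask about next is C8-C7, which closes on the carbon bearing the chain, and beside it C5-C2 at the terminal carbon. How long is each at the saddle point? C5-C2 at the transition state of the difluoromethyl member, 2.25 Å, is shorter than C8-C7, 2.58 Å. C8-C7 at the transition state of the methoxymethyl member, 2.60 Å, is longer than C5-C2, 2.23 Å. Setting the two members beside each other, the two members are about the same in the C8-C7 distance, the C5-C2 distance, the charge on C8, the charge on C5, the charge on C7 and the charge on C2, all at the transition state. As to the position on the path, the transition state is early in both members.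

Where does the step end, with both new bonds in place? The reaction energy in electronic energy between the separate, relaxed molecules of the two sides at ωB97M-V/def2-TZVP//B3LYP-D3(BJ)/def2-SVP in the gas phase for the methoxymethyl member, -72.0 kcal/mol, and that for the difluoromethyl member, -72.4 kcal/mol, are about the same. One further pair of barriers closes the answer. The barrier in electronic energy above the separated molecules at B3LYP-D3(BJ)/def2-SVP in the gas phase for the methoxymethyl member, 2.1 kcal/mol, and that for the difluoromethyl member, 2.2 kcal/mol, are about the same.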